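The bonds that have to be made and broken are read from the reaction as drawn: `C[C:5]#[N+:7][C-:9](c1ccccc1)[CH:2]=[CH2:1]>>C[C:5]1=[N:7][C:9](c2ccccc2)=[CH:2][CH2:1]1`. The step drawn here, read from left to right, is a 1,5-electrocyclisation of a C-vinyl nitrile ylide. One new bond has to be made, C5-C1, and no bond is broken outright; the remaining changes are changes of bond order between atoms that stay joined. The reactant `[CH2:1]=[CH:2][C-:9]([N+:7]#[C:5]C)c1ccccc1` is an open chain in which five heavy atoms stand in a row: C5, N7, C9, C2 and C1. C5 carries a methyl group and is joined to N7 by a triple bond. N7 bears a formal positive charge and has a single bond to C9. C9 bears a formal negative charge, and it carries a phenyl group and the vinyl unit, whose inner carbon C2 holds one hydrogen and whose outer carbon C1 is a methylene end with two hydrogens. C2-C1 is the double bond of that unit, and C9-C2 is drawn as a single bond. C5 and C1 stand at the two ends of the row. In the product `C[C:5]1=[N:7][C:9](c2ccccc2)=[CH:2][CH2:1]1`, C5-C1 closes a five-membered ring of C5, N7, C9, C2 and C1, with nitrogen as its one heteroatom. C5-N7 is a double bond there, C9-C2 rises to a double bond, and C2-C1 drops to a single bond, so C1 is a ring methylene between C2 and C5. N7 and C9 carry no formal charge, the methyl group stays on C5, and the phenyl group stays on C9. On geometries from B3LYP-D3(BJ)/def2-SVP throughout: electronic energies in the gas phase, with barriers from the reactant at its lowest located minimum. 11.4 kcal/mol at B3LYP-D3(BJ)/def2-SVP, 10.8 kcal/mol at B3LYP-D3(BJ)/def2-TZVP: this step's barrier moves by -0.6 kcal/mol between the two. Over 39 steps of the class, computed alike, that change has a median of -0.7 kcal/mol; its middle eight tenths run from -1.1 kcal/mol to -0.5 kcal/mol: this step lies inside that span. The barrier at B3LYP-D3(BJ)/def2-SVP with the class's median added came within 0.4 kcal/mol of the barrier at B3LYP-D3(BJ)/def2-TZVP in eight of ten or more of these steps: allow for as much on a next step of the class. For this step too the sum came within the allowance: 10.7 kcal/mol, 0.1 kcal/mol from its barrier at B3LYP-D3(BJ)/def2-TZVP; taken as it is, the barrier at B3LYP-D3(BJ)/def2-SVP misses that at B3LYP-D3(BJ)/def2-TZVP by 0.6 kcal/mol; this step is itself among the 39 steps counted.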